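In `CC(=O)[CH:4]=[N+:8]=[N-:7].CC(=O)[C:6](C)=[CH2:1]>>CC(=O)[C@H:4]1[N:8]=[N:7][C@:6](C)(C(C)=O)[CH2:1]1`, the bonds to be made are C4-C1 and N7-C6. No bond is broken outright. C4-N8 drops to a single bond, and C1-C6 drops to a single bond. The double bond drawn between N8 and N7 stands on both sides of the arrow.

What are the molecules? The one on the left, `CC(=O)[CH:4]=[N+:8]=[N-:7]`, is a diazo compound, with the chain C4, N8, N7, a formal plus charge on N8 and a formal minus charge on N7. Its partner, `[CH2:1]=[C:6](C)C(C)=O`, is an alkene, with C1 as its methylene end and C6 as its substituted end. The product, `CC(=O)[C@@H]1C[C@@](C)(C(C)=O)N=N1`, is one neutral molecule with one ring.

As drawn, from left to right, this step is a 1,3-dipolar cycloaddition of a diazo compound to an alkene.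

What does the diazo compound bear at its reacting atoms? C4 carries one hydrogen and an acetyl group, and the carbonyl carbon of that group is bonded directly to C4. N8 stands between C4 and N7. N7 is the end of the chain and carries no further group.

What does the alkene bear? C6 carries a methyl group and an acetyl group, and the carbonyl carbon of that acetyl group is bonded directly to C6. C1 carries two hydrogens and no other group.

Which end meets which? The new bond C4-C1 joins the diazo carbon to the methylene end of the alkene. The new bond N7-C6 joins the terminal nitrogen to the substituted end. At the saddle point the reacting atoms C4, C1, C6, N7 and N8 form a ring of five atoms.

What stands at the end of the arrow? The product has a ring of five atoms, which runs C4, N8, N7, C6, C1 and back to C4. N8 and N7 are the two neighbouring nitrogens of that ring, joined by a double bond, and neither bears a formal charge any more. C1 is the ring's methylene group, between C4 and C6. C4 still holds its hydrogen and its acetyl group. C6 holds its methyl group and its acetyl group and is now bonded to four atoms other than hydrogen, with N7 and C1 as its ring neighbours. Both C4 and C6 are drawn as stereocentres in the product.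

How far a bond has come means the share that it has made of its change in Wiberg bond order between the path's two ends; energies are electronic, at B3LYP-D3(BJ)/def2-SVP, in the gas phase, counted from the complex of the two partners. The step has a barrier of 20.9 kcal/mol and a reaction energy of -16.5 kcal/mol. The saddle point in numbers: C4-C1 2.12 Å (bond order 0.42) and N7-C6 2.31 Å (bond order 0.27).

The 657 steps of its class, computed alike, have a median of 34% for how far the two forming bonds have come at the saddle point, and eight of ten lie between 27% and 39%; here it is 35% on the mean: this step lies inside that span. Halved at the median of their reaction energies, -23.3 kcal/mol, these steps show a median of 32% at the saddle points of the more downhill half and of 37% in the other half: in this class the bonds have come less far at the saddle points of the more downhill steps; this step is of the less downhill half. Three classes computed alike, in the order of their median reaction energies, each with that median and with the median of how far the bonds have come at its saddle points: 145 steps of the kind a 1,3-dipolar cycloaddition of an azide to an alkyne: -66.6 kcal/mol, 22%; this step's own class, 657 steps: -23.3 kcal/mol, 34%; 143 steps of the kind a [2+2] cycloreversion of a beta-lactone to a ketene and a carbonyl compound: +25.4 kcal/mol, 62%. On a next step of this step's class allow for 7 points to either side of the class's median: eight of ten or more of its steps lie within that; less far the more downhill that next step is. For steps of this kind the more reliable ωB97M-V/def2-TZVP puts the reaction energy about 8 kcal/mol lower than B3LYP-D3(BJ)/def2-SVP does, which would make it about -24 kcal/mol for this step. At ωB97M-V/def2-TZVP the median reaction energy for this step's class would be about -31 kcal/mol in place of -23.3 kcal/mol.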